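`C/[N+:4]([O-:1])=[CH:9]/c1ccc(F)cc1.C/[CH:5]=[CH:8]/C=O`

A methyl group on N4, a para-fluorophenyl ring on C9, a methyl group on C5 and a formyl group on C8: these are the groups around the reacting atoms in `C/[N+:4]([O-:1])=[CH:9]/c1ccc(F)cc1.C/[CH:5]=[CH:8]/C=O>>C[N:4]1[O:1][C@H:8](C=O)[C@@H:5](C)[C@H:9]1c1ccc(F)cc1`. As drawn, from left to right, this step is a 1,3-dipolar cycloaddition of a nitrone to an alkene. Notes to self on the pieces. The nitrone is the left-hand molecule. N4 carries a formal plus charge, O1 a formal minus charge, and the two are joined by a single bond. N4 also holds its methyl group and a double bond to C9. C9 has one hydrogen and the aryl ring, with the fluorine para to C9. Across the C9-N4 double bond, the methyl group and the aryl ring stand trans as drawn. The alkene partner is crotonaldehyde. C5 has one hydrogen and a methyl group, C8 has one hydrogen and the formyl group, and the two groups stand trans across the C5-C8 double bond. The carbon-oxygen double bond of the formyl group carries no label and stays as drawn in the product. Two bonds form: C9-C5 joins the nitrone carbon to the methyl-bearing alkene carbon, and O1-C8 joins the nitrone oxygen to the formyl-bearing alkene carbon. C9-N4 drops to a single bond, and C5-C8 drops to a single bond. The product has a new five-membered ring running N4, O1, C8, C5, C9, and the formal charges on N4 and O1 are gone. C8, C5 and C9 are each drawn as stereocentres, and each still bears its hydrogen and its group. On geometries from B3LYP-D3(BJ)/def2-SVP throughout: electronic energies in the gas phase, with barriers from the separated molecules. At B3LYP-D3(BJ)/def2-SVP this step's barrier is 9.1 kcal/mol, at B3LYP-D3(BJ)/def2-TZVP 16.6 kcal/mol: a move by +7.5 kcal/mol. Eight of ten of the 299 steps of its class computed alike show a move between +4.3 kcal/mol and +6.6 kcal/mol, with a median of +5.5 kcal/mol: this step lies over the upper end of that span. In eight of ten or more of these steps the class's median, added to the barrier at B3LYP-D3(BJ)/def2-SVP, gave the barrier at B3LYP-D3(BJ)/def2-TZVP to within 1.2 kcal/mol: on a next step of the class computed alike allow for that much. This step's own sum, 14.6 kcal/mol, misses its barrier at B3LYP-D3(BJ)/def2-TZVP by 2.0 kcal/mol: more than the allowance.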